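The first partner, `C/[N+:3]([CH2-:7])=[CH:6]\C#N`, has a positively charged nitrogen N3 at its centre. N3 carries a methyl group and two carbon neighbours. One of them is C7, a methylene end drawn with the negative charge. The other is C6, drawn with a double bond to N3 and bearing a hydrogen and a cyano group.

The second partner, `C[C:4]#[C:1]C(F)(F)F`, is an alkyne. Its triple bond joins C4, which bears a methyl group, and C1, which bears a trifluoromethyl group.

The product `C[N:3]1[CH2:7][C:1](C(F)(F)F)=[C:4](C)[C@H:6]1C#N` shows where the atoms end up. C6-C4 forms and C7-C1 forms, so a ring closes, and as drawn it has five members. In that ring the cyano-bearing carbon stands next to the methyl-bearing carbon, and the methylene carbon stands next to the carbon with the trifluoromethyl group. C4-C1 drops to a double bond, and N3-C6 drops to a single bond. The formal charges of the first partner are gone in the product.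

Several things are left open by the drawings. How high is the climb? Where on the path does the transition state lie? Do the bond changes come in one stage or in several? How do the two new bonds compare at the saddle point?

Two conventions are needed for the walk along the path. For the energies, energies are given in electronic energy at B3LYP-D3(BJ)/def2-SVP in the gas phase, unless something else is named, and a barrier is counted from the complex of the two partners. For the bonds, by bond order is meant the Wiberg bond order in the IAO basis.

The two carbon-carbon contacts are the thing to watch on the way up, each with its length and its bond order. 25% into the stretch of the path in which the bonds change, the electronic energy at B3LYP-D3(BJ)/def2-SVP in the gas phase stands at 5.3 kcal/mol above the complex of the two partners; C6-C4 is 2.66 Å long (bond order 0.12), C7-C1 is 2.51 Å long (0.14).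

Where is the top? In the calculation, the transition state comes at 33% of the stretch of the path in which the bonds change. The climb to it comes out as a barrier in electronic energy above the complex of the two partners at B3LYP-D3(BJ)/def2-SVP in the gas phase that comes to 5.7 kcal/mol. A single-point energy on the same geometries yields a barrier in electronic energy above the complex of the two partners at ωB97M-V/def2-TZVP//B3LYP-D3(BJ)/def2-SVP in the gas phase that comes to 5.7 kcal/mol.

How is this saddle point to be placed between the two ends? Judged by how far the bond changes have come, the transition state is early.

What of the two contacts at that place? There, C7-C1 and C6-C4 are about equally far along at the transition state.

Is there any pause on the way to the ring? The computed path says that along the path the bonds change in one stage.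

Where does each new bond pass the midpoint of its change? According to the bond orders, C7-C1 reaches half of its change at 54% of the stretch of the path in which the bonds change, and C6-C4 reaches half of its change at 60% of that stretch.

What remains is the product end of the stretch, with the same two distances, the same two bond orders and the energy to look at. 100% into the stretch of the path in which the bonds change, the electronic energy at B3LYP-D3(BJ)/def2-SVP in the gas phase stands at 45.2 kcal/mol below the complex of the two partners; C6-C4 is 1.66 Å long (bond order 0.89), C7-C1 is 1.56 Å long (0.95).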